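`CO[c:5]1[cH:1][cH:8]o[cH:3]1.C[CH:6]=[O:2]`

The ring of six atoms in which the bonds change runs C8, C1, C5, C3, O2, C6 and back to C8. Four of these atoms come from one molecule and two from the other.

Note to self, the furan first: `CO[c:5]1[cH:1][cH:8]o[cH:3]1` is a furan with a methoxy group, a ring of five atoms, one oxygen and four carbons. Going round from the ring oxygen, the order is C3, C5, C1, C8, then back to the oxygen. As drawn, C3 and C8 are both bonded to that oxygen, and each carries one hydrogen. C1 also carries one hydrogen. C5 carries the methoxy group, and it is directly bonded to C3.

The partner is acetaldehyde, `C[CH:6]=[O:2]`. C6 is the carbonyl carbon, with one hydrogen and a methyl group on it, and O2 is the carbonyl oxygen.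

Now the bonds. C8-C6 forms and C3-O2 forms, so the aldehyde gets tied across the two ends of the four-carbon stretch. C6-O2 drops to a single bond. In the furan, C8-C1 and C5-C3 each drop to a single bond, and C1-C5 rises to a double bond. No bond breaks.

The product is `CO[C:5]1=[CH:1][C@H:8]2O[C@@H:3]1[O:2][C@@H:6]2C`, a bicycle with C3 and C8 as its bridgeheads, each keeping its hydrogen. Three bridges join them: the old ring oxygen alone, the pair C5 and C1, and the pair O2 and C6. The methoxy group stays on C5, now an alkene carbon. The methyl group stays on C6, which now holds its hydrogen, that methyl, O2 and C8. C3 ends up with two oxygens on it, the old ring oxygen and O2.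

For this reaction's class there is a card, counted over 32 reactions that we computed ourselves; as drawn, each is a hetero-Diels-Alder reaction of a diene with a heterodienophile, and each has a path that joins its two ends; all of them are computed here along the path that takes the exo approach, and pair a furan with an aliphatic aldehyde. The level is ωB97M-V/def2-TZVP//B3LYP-D3(BJ)/def2-SVP in the gas phase, the energies are electronic, and a barrier counts from the separated molecules. From 15.7 kcal/mol to 29.3 kcal/mol run the middle eight tenths of the card's barriers; the median of all is 26.4 kcal/mol. As an estimate for a member left out, the median of the others has a mean absolute error of 4.7 kcal/mol; for 38% of the members it lies within two kcal/mol. This reaction's own estimate, made without it, is 26.5 kcal/mol. Its calculated barrier is 26.3 kcal/mol. Among the card's barriers this one lies inside the span that holds eight of ten. At 0.2 kcal/mol too high, the estimate's miss is smaller than the card's mean error of 4.7 kcal/mol. At the saddle point, for C8-C6 eight of ten of the card's reactions have 1.82 Å to 1.96 Å, the card estimates 1.86 Å, and the calculation gives 1.87 Å; for C3-O2 eight of ten of the card's reactions have 1.90 Å to 2.10 Å, the card estimates 2.01 Å, and the calculation gives 2.03 Å. By how far its bonds have changed, this is a central transition state.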